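I begin with what the forecaster could see: the two structures, the bonds that change, the level, the medium and the question. It could see no number from the calculation. I start where it started, with the drawing.

The step as drawn is `CC(=O)[CH:9]=[N+:6]=[N-:2].c1ccc(CC[C:4]#[CH:3])cc1>>CC(=O)[C@H:9]1[N:6]=[N:2][C:4](CCc2ccccc2)=[CH:3]1`.

As drawn, from left to right, this step is a 1,3-dipolar cycloaddition of a diazo compound to an alkyne.

Partner A is `CC(=O)[CH:9]=[N+:6]=[N-:2]`, which bears N2, N6 and C9, and partner B is `[CH:3]#[C:4]CCc1ccccc1`, which bears C3 and C4.

I read the atoms off one by one. C9 carries the acetyl group and one hydrogen. N6 is the inner nitrogen, bonded to C9, and N2 is the outer one. C3 is the terminal alkyne carbon with its hydrogen. C4 carries the chain that ends in the phenyl ring. Two bonds form: C9-C3 and N2-C4. C9-N6 drops to a single bond. C3-C4 is drawn triple in partner B and double in the product. The product ring has five atoms: C9, N6, N2, C4 and C3. The phenyl ring and the acetyl group take part in none of the drawn bond changes.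

Now the forecaster's line of thought. The forecaster reasoned that the acetyl group would pull electron density from C9 and leave the dipole sluggish. The alkyne would carry only an alkyl chain, with neither push nor pull. The forecaster judged that such a pair would lack a strong match, and that the entropic cost of bringing two molecules together should add to the barrier. It guessed a figure for the barrier from there.

Then the two new bonds. The forecaster expected C9-C3 to be the shorter and more developed bond because two carbons should overlap well. It thought N2-C4 should trail, since a nitrogen and a carbon would interact more weakly. It guessed a length for each bond. Both bonds should stay long against their final lengths, and the partners should bend only modestly. The forecaster concluded that the transition state would be early.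

Now the calculation. The path runs in one stage. The reacting atoms form a ring of five atoms at the saddle point. The shape is s-trans, with the carbonyl oxygen on the side of its bond to C9 away from C9-N6.

How high is the top? What follows is free energy (harmonic, 1 atm) at ωB97M-V/def2-TZVP on geometries from B3LYP-D3(BJ)/def2-SVP in the gas phase, with each barrier counted from the separated molecules, wherever nothing else is named.

I begin with the electronic ledger. The 21.5 kcal/mol of electronic energy to distort partner A, the 10.8 kcal/mol of electronic energy to distort partner B and the electronic interaction energy of -19.6 kcal/mol between them add up to the barrier of 12.7 kcal/mol in electronic energy above the separated molecules at B3LYP-D3(BJ)/def2-SVP in the gas phase. Which partner pays what for the bending? The electronic distortion energy of partner B at B3LYP-D3(BJ)/def2-SVP in the gas phase, 10.8 kcal/mol, is smaller than that of partner A, 21.5 kcal/mol.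

Now the free energy. The calculation gives a 30.8 kcal/mol barrier at ωB97M-V/def2-TZVP//B3LYP-D3(BJ)/def2-SVP in the gas phase, in free energy (harmonic, 1 atm), above the separated molecules. The blind forecast of 27.0 kcal/mol for the barrier in free energy (harmonic, 1 atm) above the separated molecules at ωB97M-V/def2-TZVP//B3LYP-D3(BJ)/def2-SVP in the gas phase was 3.8 kcal/mol too low.

Then the two ends of the step. I find a -32.9 kcal/mol reaction energy at ωB97M-V/def2-TZVP//B3LYP-D3(BJ)/def2-SVP in the gas phase, in free energy (harmonic, 1 atm), between the separate, relaxed molecules of the two sides.

I turn to the frontier orbitals and commit to one comparison. The gap from the HOMO of partner A to the LUMO of partner B at B3LYP-D3(BJ)/def2-SVP, 6.6 eV, is larger than the gap from the HOMO of partner B to the LUMO of partner A at B3LYP-D3(BJ)/def2-SVP, 4.5 eV.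

Now the saddle point itself. It has a single imaginary frequency of 499i cm-1. I take the new bonds one at a time.

The carbon-carbon bond comes up now. The optimised structure has C9-C3 at 2.20 Å at the transition state. The forecast of 2.20 Å for C9-C3 was exactly right, which counts as a hit.

Then the carbon-nitrogen bond. The same structure shows N2-C4 at 2.27 Å. The forecast of 2.60 Å for N2-C4 was 0.33 Å too long.

For comparison, the ring has C9-C3 at 1.49 Å at the product end of the path and N2-C4 at 1.43 Å.

Next comes the bonding. Bond orders are Wiberg bond orders in the IAO basis, at B3LYP-D3(BJ)/def2-SVP. For the new bonds I read a C9-C3 bond order of 0.32 at the transition state and an N2-C4 bond order of 0.27. Among the bonds of the two partners I read a C9-N6 bond order of 1.26, a C3-C4 bond order of 2.53 and an N6-N2 bond order of 2.28.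

How far has each new bond come? C9-C3 has made 31% of its change in bond order. Likewise, N2-C4 has made 25% of its change in bond order. On average the two forming bonds stand at 28% of their change in bond order. The blind forecast that the transition state would be early holds: this is an early transition state.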